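The forecaster saw the two structures, the bonds that change, the level and the medium; it saw no number of the calculation. The reaction as drawn is `C1CC1[N+:1](=[CH2:7])[O-:4].CN(C)C(=O)C[C:8]#[CH:9]>>CN(C)C(=O)C[C:8]1=[CH:9][O:4][N:1](C2CC2)[CH2:7]1`. As drawn, from left to right, this step is a 1,3-dipolar cycloaddition of a nitrone to an alkyne. Partner A is `[CH2:7]=[N+:1]([O-:4])C1CC1`, which bears N1, O4 and C7, and partner B is `[CH:9]#[C:8]CC(=O)N(C)C`, which bears C8 and C9. In partner A, N1 carries the cyclopropyl group and a formal positive charge. It is doubly bonded to the methylene carbon C7 and singly bonded to O4, which carries a formal negative charge. In partner B, C8 and C9 make up the triple bond: C9 is the terminal carbon, and C8 carries a methylene group that leads on to the dimethylamide group. Two bonds form, C7-C8 and O4-C9, so a five-membered ring closes through C7, N1, O4, C9 and C8. In the drawn product, C7-N1 has dropped to a single bond, and C8-C9 stands as the double bond of the ring.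

From these structures the forecaster reasoned toward a barrier, toward the lengths of the two new bonds and toward the position of the transition state. The forecaster pictured the nitrone as compact, with no substituent on C7. It reasoned that the cyclopropyl group on N1 should act as a modest sigma donor and slightly raise the occupied frontier orbital of the dipole, and that both features should keep the barrier down. The forecaster judged the group on C8 to be essentially neutral toward the triple bond. The forecaster thought the orientation as drawn, with O4 on C9 and C7 on C8, the less favoured of the two possible ones. It concluded that a small nitrone should add to an alkyne with ease even in that sense. The forecaster reasoned that the step should release much energy, since two sigma bonds would form at the expense of one pi bond of the alkyne and the pi system of the nitrone. The forecaster expected an early transition state on that ground, with both forming bonds long. The forecaster mistook the carbon C7 for the nucleophilic end, which in a nitrone is the oxygen, and argued that the bond from C7 to C8 should be somewhat more advanced than O4-C9, and that O4-C9 should be the longer of the two.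

In the calculation, the path runs in one stage, through a transition state in which the reacting atoms form a ring of five atoms. How long are the two new bonds at that point? On the carbon side, the optimised structure has C7-C8 at 2.16 Å at the transition state; the forecast of 2.18 Å for C7-C8 came out 0.02 Å too long, which counts as a hit. The oxygen side of the ring shows O4-C9 at 2.09 Å; the forecast of 2.28 Å for O4-C9 came out 0.19 Å too long. For comparison, the path finishes with C7-C8 at 1.51 Å at the product end of the path and O4-C9 at 1.36 Å.

How far have the bonds come in electronic terms? By bond order is meant the Wiberg bond order in the IAO basis, by charge the IAO charge, at B3LYP-D3(BJ)/def2-SVP. The bond order of C7-C8 at the transition state, 0.37, and that of O4-C9, 0.34, are about the same. C7-C8 has covered 37% of the way to its product bond order at the transition state, while O4-C9 has covered 32% of the way to its product bond order. Inside the partners, the structure has C7-N1 with a bond order of 1.38, C8-C9 with a bond order of 2.46 and N1-O4 with a bond order of 1.22. On average the two forming bonds stand at 34% of their change in bond order, with a synchronicity of 0.93 at the transition state. The blind forecast that the transition state would be early holds: the transition state is early.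

The charges of the four ring-closing atoms are the next question. The nitrone carbon starts with a charge of -0.27 e on C7 at the reactant end of the path and stands at a charge of -0.19 e on C7 at the transition state. The nitrone oxygen starts with a charge of -0.52 e on O4 at the reactant end of the path and stands at a charge of -0.43 e on O4 at the transition state. The internal alkyne carbon has a charge of -0.05 e on C8 at the reactant end of the path and then a charge of -0.09 e on C8 at the transition state, and the terminal one has a charge of -0.21 e on C9 at the reactant end of the path and then a charge of -0.17 e on C9 at the transition state. The frontier orbitals of the separated partners come next. The gap from the HOMO of partner B to the LUMO of partner A at B3LYP-D3(BJ)/def2-SVP, 6.0 eV, is smaller than the gap from the HOMO of partner A to the LUMO of partner B at B3LYP-D3(BJ)/def2-SVP, 6.5 eV.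

What remains is the energy. Unless something else is named, barriers are counted from the separated molecules and given in electronic energy, in the gas phase, at M06-2X/def2-TZVP//B3LYP-D3(BJ)/def2-SVP. The overall balance of the step is a reaction energy of -48.0 kcal/mol at M06-2X/def2-TZVP//B3LYP-D3(BJ)/def2-SVP in the gas phase, in electronic energy, between the separate, relaxed molecules of the two sides. Bringing each partner into its shape at the transition state has a price: the electronic distortion energy of partner A at B3LYP-D3(BJ)/def2-SVP in the gas phase, 13.0 kcal/mol, and that of partner B, 12.2 kcal/mol, are about the same. Set against these costs stands an electronic interaction energy of -17.5 kcal/mol between the two distorted partners at the transition state at B3LYP-D3(BJ)/def2-SVP in the gas phase. The 13.0 kcal/mol of electronic energy to distort partner A, the 12.2 kcal/mol of electronic energy to distort partner B and the electronic interaction energy of -17.5 kcal/mol between them add up to the barrier of 7.7 kcal/mol in electronic energy above the separated molecules at B3LYP-D3(BJ)/def2-SVP in the gas phase. On the convention stated above, the calculation then gives a barrier of 14.4 kcal/mol at M06-2X/def2-TZVP//B3LYP-D3(BJ)/def2-SVP in the gas phase, in electronic energy, above the separated molecules. The blind forecast of 14.5 kcal/mol for the barrier in electronic energy above the separated molecules at M06-2X/def2-TZVP//B3LYP-D3(BJ)/def2-SVP in the gas phase came out 0.1 kcal/mol too high, which counts as a hit.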